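The forecaster thought of a carbon radical meeting an electron-poor alkene when it saw `O(c1cc2n(c(nc2cc1)COc1ccc(C[CH:2][SH:5])cc1)C)C.[CH:8](=[CH2:4])C#N>>[C@@H:2]([CH2:4][CH:8]C#N)(Cc1ccc(cc1)OCc1nc2c(cc(cc2)OC)n1C)[SH:5]`. What happens here is an addition of a carbon radical to an alkene with an acceptor group. As drawn, C2 carries S5 and a methylene group bound to a benzene ring. In the acrylonitrile C4 is the terminal carbon, and C8 carries the cyano group. C2-C4 forms in this step, and C4-C8 becomes a single bond. The product is drawn with its radical center at C8.

The forecaster reasoned that the sulfur lone pair would donate into the singly occupied orbital at C2. That donation should stabilize the radical and raise the barrier relative to an unstabilized alkyl radical. It should also make the radical more nucleophilic, and the forecaster reasoned that polar charge transfer into the acrylonitrile would lower the barrier again. The forecaster judged that these two effects would partly cancel. The forecaster assumed that the remote aryl ether and benzimidazole units would matter mainly through dispersion contact between the partners. That contact should add a little to a barrier counted from the associated pair. The forecaster argued that attraction between the partners would give such a barrier no help, and it expected a height above those of small alkyl radicals on this alkene.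

The forecaster expected clear exothermic character, and it reasoned that this should mean an early transition state. The stabilized radical should shift that transition state somewhat later than for a methyl radical. The forecaster concluded that the forming C2-C4 bond should remain long for a radical addition to an activated alkene.

Both geometries and energies come from OrbMol v2, a neural network potential. In what follows, numbers mean gas-phase electronic energy, measured from the complex of the two partners.

How high is the step? The addition has a barrier that comes to 6.6 kcal/mol. The blind forecast of 9.0 kcal/mol for the barrier turned out 2.4 kcal/mol too high. For the whole step the calculation gives a reaction energy that comes to -23.5 kcal/mol between the minima at either end. The start is one located arrangement of the partners, in one conformer, which need not be the lowest.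

Now the bonds that change. The carbon-sulfur bond appears in the optimised structures as C2-S5 at 1.73 Å at the start of the path, C2-S5 at 1.75 Å at the saddle point and C2-S5 at 1.82 Å at the path's end. For the alkene bond of the acrylonitrile, the computed geometries have C4-C8 measuring 1.33 Å at the path's reactant end, C4-C8 at 1.36 Å at the saddle and C4-C8 at 1.49 Å at the product end of the path. For the bond between the partners, the computation returns C2-C4 measuring 1.54 Å at the product end of the path and C2-C4 at 2.25 Å in the transition state. The guess of 2.27 Å for C2-C4 turned out 0.02 Å too long. The potential approximates ωB97M-V in def2-TZVPD.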